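`Br/[CH:9]=[CH:7]/[CH:6]=[CH2:3].CN(C)C(=O)[CH:8]=[CH2:1]`

Exam question: what does replacing the methoxycarbonyl group on C8 by a dimethylcarbamoyl group do to the barrier and the transition state of this ring closure?

The diene `[CH2:3]=[CH:6]/[CH:7]=[CH:9]/Br` carries bromine on C9 and ends in a methylene group at C3. Its partner is an alkene with a methylene end at C1 and the varied group on C8: `[CH2:1]=[CH:8]C(=O)N(C)C` in the dimethylcarbamoyl member and `[CH2:1]=[CH:8]C(=O)OC` in the methoxycarbonyl member. The new bonds C3-C1 and C9-C8 form. C1-C8, C3-C6 and C7-C9 drop to single bonds, and C6-C7 rises to a double bond. The product ring has six atoms. The change sits directly on C8, an atom that gains a bond, and the diene is the same in both members.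

The forecaster reasoned that the ester carbonyl would be a reasonably strong acceptor. The forecaster thought that the nitrogen lone pair of the amide would feed strongly into its carbonyl. That donation should raise the empty orbital on the alkene and should reduce the positive charge at C1. The forecaster expected the methyl groups on nitrogen to twist the amide partly out of conjugation and to weaken the activation further. The forecaster concluded that the methoxycarbonyl member would have the lower barrier, and it guessed a size for the gap.

What follows is electronic energy at ωB97M-V/def2-TZVP on geometries from B3LYP-D3(BJ)/def2-SVP in the gas phase wherever nothing else is named, with each barrier counted from the separated molecules. On the order of the two members: the blind forecast that the methoxycarbonyl member would have the lower barrier does not hold: the barrier in electronic energy above the separated molecules at ωB97M-V/def2-TZVP//B3LYP-D3(BJ)/def2-SVP in the gas phase for the dimethylcarbamoyl member, 14.2 kcal/mol, is lower than that for the methoxycarbonyl member, 16.7 kcal/mol. The blind forecast of 2.5 kcal/mol for the gap by which the methoxycarbonyl member would lie below the other, both barriers taken in electronic energy above the separated molecules at ωB97M-V/def2-TZVP//B3LYP-D3(BJ)/def2-SVP in the gas phase, came out 5.0 kcal/mol too large. With the dimethylcarbamoyl group on C8 in the place of the methoxycarbonyl group, the barrier in electronic energy above the separated molecules at ωB97M-V/def2-TZVP//B3LYP-D3(BJ)/def2-SVP in the gas phase of the dimethylcarbamoyl member lies 2.5 kcal/mol below that of the methoxycarbonyl member.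

The transition states come next. Bond orders are Wiberg bond orders in the IAO basis, at B3LYP-D3(BJ)/def2-SVP. The bond at the changed atom is C9-C8, and the calculation has C9-C8 measuring 2.48 Å at the transition state of the methoxycarbonyl member beside C9-C8 measuring 2.45 Å at the transition state of the dimethylcarbamoyl member. Turning to C3-C1 and to the progress of the bonds, the two members are about the same in the C3-C1 distance, the mean share of their change in bond order that the two forming bonds have made and the synchronicity, all at the transition state. Within each member, at the transition state of the methoxycarbonyl member, C9-C8 is less advanced than C3-C1. Likewise, C3-C1 is further along than C9-C8 at the transition state of the dimethylcarbamoyl member. As for the position on the path, the transition state is early in both members.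

Where the step ends, the reaction energy in electronic energy between the separate, relaxed molecules of the two sides at ωB97M-V/def2-TZVP//B3LYP-D3(BJ)/def2-SVP in the gas phase for the methoxycarbonyl member, -48.5 kcal/mol, is higher than that for the dimethylcarbamoyl member, -50.4 kcal/mol. For the method that supplied the geometries, the barrier in electronic energy above the separated molecules at B3LYP-D3(BJ)/def2-SVP in the gas phase for the methoxycarbonyl member, 9.4 kcal/mol, is higher than that for the dimethylcarbamoyl member, 6.9 kcal/mol.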